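Look at the drawing of `CC(=O)Oc1ccc(-[c:2]2[n:1][s:3][c:4](=O)[o:9]2)cc1` with me. What do you see at the reacting atoms? You see a five-membered ring. Go round it: C2, N1, S3, C4, O9, and back to C2. C2 carries a benzene ring, and an acetoxy group sits opposite it on that benzene ring. C4 lies between S3 and O9 and carries a carbonyl oxygen.

What has to happen to reach the products? Two bonds break in the same step, C2-O9 and S3-C4. C4 leaves with O9 as `O=C=O`, and `CC(=O)Oc1ccc([C:2]#[N+:1][S-:3])cc1` remains, with C2 and N1 joined by a triple bond as drawn.

The saddle point and the minima on both sides were optimised at B3LYP-D3(BJ)/def2-SVP in the gas phase, and each other level here is a single point on those geometries. How high is the barrier at the geometry's own level? And what do the other levels give for this one saddle point?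

For all that comes, energies are given in electronic energy at B3LYP-D3(BJ)/def2-SVP in the gas phase, unless something else is named, and a barrier is counted from the reactant at its lowest located minimum. Your reference is a barrier in electronic energy above the reactant at its lowest located minimum at B3LYP-D3(BJ)/def2-SVP in the gas phase that comes to 33.7 kcal/mol. Beside it you have a barrier in electronic energy above the reactant at its lowest located minimum at B3LYP/6-31G(d)//B3LYP-D3(BJ)/def2-SVP in the gas phase that comes to 34.3 kcal/mol. The next single point brings a barrier in electronic energy above the reactant at its lowest located minimum at B3LYP-D3(BJ)/def2-TZVP//B3LYP-D3(BJ)/def2-SVP in the gas phase that comes to 33.0 kcal/mol. Then comes a barrier in electronic energy above the reactant at its lowest located minimum at M06-2X/6-311+G(d,p)//B3LYP-D3(BJ)/def2-SVP in the gas phase that comes to 37.9 kcal/mol. The final level gives a barrier in electronic energy above the reactant at its lowest located minimum at ωB97X-D/def2-TZVP//B3LYP-D3(BJ)/def2-SVP in the gas phase that comes to 40.6 kcal/mol.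

What about the two sides of the equation? Here your reference is a reaction energy in electronic energy between the separate, relaxed molecules of the two sides at B3LYP-D3(BJ)/def2-SVP in the gas phase that comes to 14.7 kcal/mol. Beside it stands a reaction energy in electronic energy between the separate, relaxed molecules of the two sides at B3LYP/6-31G(d)//B3LYP-D3(BJ)/def2-SVP in the gas phase that comes to 10.4 kcal/mol. The next single point brings a reaction energy in electronic energy between the separate, relaxed molecules of the two sides at B3LYP-D3(BJ)/def2-TZVP//B3LYP-D3(BJ)/def2-SVP in the gas phase that comes to 11.7 kcal/mol. Then comes a reaction energy in electronic energy between the separate, relaxed molecules of the two sides at M06-2X/6-311+G(d,p)//B3LYP-D3(BJ)/def2-SVP in the gas phase that comes to 15.5 kcal/mol. The final level gives a reaction energy in electronic energy between the separate, relaxed molecules of the two sides at ωB97X-D/def2-TZVP//B3LYP-D3(BJ)/def2-SVP in the gas phase that comes to 17.0 kcal/mol.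

Back to the saddle point, then. How far does each level stand from the geometry's own? Keep the same order of levels. For the opening pair, going from B3LYP-D3(BJ)/def2-SVP to B3LYP/6-31G(d)//B3LYP-D3(BJ)/def2-SVP, in electronic energy in the gas phase, moves the barrier, counted from the reactant at its lowest located minimum, by 0.6 kcal/mol, which counts as about the same. With the next basis set, going from B3LYP-D3(BJ)/def2-SVP to B3LYP-D3(BJ)/def2-TZVP//B3LYP-D3(BJ)/def2-SVP, in electronic energy in the gas phase, moves the barrier, counted from the reactant at its lowest located minimum, by 0.6 kcal/mol, which counts as about the same. Now the third level: going from B3LYP-D3(BJ)/def2-SVP to M06-2X/6-311+G(d,p)//B3LYP-D3(BJ)/def2-SVP, in electronic energy in the gas phase, raises the barrier, counted from the reactant at its lowest located minimum, by 4.2 kcal/mol. And for the final one, going from B3LYP-D3(BJ)/def2-SVP to ωB97X-D/def2-TZVP//B3LYP-D3(BJ)/def2-SVP, in electronic energy in the gas phase, raises the barrier, counted from the reactant at its lowest located minimum, by 6.9 kcal/mol.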